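Trust nothing yet except what is drawn: `C[CH:12](O)[C:2](C)(N)[NH:9][CH:6](C)C>>C[C:6](C)=[NH+:9][C-:2](C)N.C[CH2:12]O` is the first reaction, and `C=[C:11]1[N:1](C)[C:8](=O)[CH:7]1N>>N[CH:7]=[C:8]=O.C=[C:11]=[N:1]C` is the second reaction. A careful reader checks each drawing atom by atom and counts every bond again, and the first reaction comes up for that check now.

What goes in is one neutral molecule, `C[CH:12](O)[C:2](C)(N)[NH:9][CH:6](C)C`. Read it from the middle. C2 is a carbon with four neighbours, none of them hydrogen: a methyl group, an amino group, the nitrogen N9 and the carbon C12. C12 carries a hydroxyl group, a methyl group and one hydrogen of its own. N9 is a secondary amine nitrogen with one hydrogen, and it links C2 to C6. C6 carries two methyl groups and one hydrogen, H6; with those methyl groups it forms an isopropyl group on the nitrogen. Nothing here is a ring: the whole molecule is an open, branched chain with two nitrogens and one oxygen.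

Now compare the two sides of the arrow and ask what has to change. The right side holds two molecules, and C2 and C12 sit in different ones, so C2-C12 breaks. H6 stands on C6 on the left and on C12 on the right, so C6-H6 breaks and C12-H6 forms. That makes two bonds that break and one that forms, with one hydrogen changing partners between two carbons.

Check the products against those changes. One of them, `C[CH2:12]O`, is ethanol: C12 with its methyl and hydroxyl groups, now bearing the former H6 beside the hydrogen it started with. The other, `C[C:6](C)=[NH+:9][C-:2](C)N`, holds the remaining heavy atoms: C2 with its methyl and amino groups, N9 with its hydrogen, C6 with its two methyl groups. The drawing gives N9 a formal plus charge and C2 a formal minus charge, and these cancel, so the product is neutral overall. N9 is drawn with a double bond to the isopropyl carbon, and C2 now has three neighbours. The reactant bears no formal charge anywhere; a pair of opposite charges on neighbouring atoms is what is new at the end. The oxygen remains on C12, and both nitrogens remain in the product that holds C2. The atoms balance: every atom on the left of the arrow is found again on the right.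

All barriers here stand at ωB97M-V/def2-TZVP on geometries from B3LYP-D3(BJ)/def2-SVP in the gas phase; each barrier is counted from the minimum at the reactant end of the path. A frequency calculation at B3LYP-D3(BJ)/def2-SVP gives the zero-point and thermal terms; the temperature is 298.15 K. The barrier of the first reaction, kind by kind, in kcal/mol: 80.7 (electronic energy), 74.7 (with zero-point energy), 75.3 (enthalpy), 73.9 (free energy, harmonic, 1 atm), 73.9 (free energy, low modes after Grimme, 1 M).

The second reaction gets the same check. What goes in is again one neutral molecule, `C=[C:11]1[N:1](C)[C:8](=O)[CH:7]1N`, and this one is a ring of four atoms: C7, C8, N1 and C11, in that order around the ring. C8 carries a double-bonded oxygen and joins N1: the ring is a cyclic amide. N1 carries a methyl group, C7 carries an amino group and one hydrogen, and C11 carries a methylene group through a double bond outside the ring.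

Across the arrow the ring is gone and two molecules stand in its place. C7 and C11 sit in different products, so C7-C11 breaks. N1 and C8 sit in different products too, so N1-C8 breaks. These two bonds lie on opposite sides of the ring, and no bond forms anywhere in the drawing. C7-C8 rises to a double bond. N1-C11 rises to a double bond. Every hydrogen ends on the atom that held it at the start.

One product, `N[CH:7]=[C:8]=O`, is a short chain: C7 retains its amino group and its hydrogen, and C8 bears double bonds to C7 and to the oxygen. The other, `C=[C:11]=[N:1]C`, runs from the methylene carbon through C11 to N1 and its methyl group, with double bonds on both sides of C11. Neither product carries a formal charge in the drawing. Each holds two of the four ring atoms, C7 and C8 in one, N1 and C11 in the other.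

For the second reaction, in kcal/mol: 76.0 in electronic energy, 72.1 with zero-point energy, 72.7 as an enthalpy, 71.4 as a free energy (harmonic, 1 atm), 71.6 as a free energy (low modes after Grimme, 1 M).

Return to the drawings and read them across. Each reaction takes one molecule apart into two, each breaks two bonds, and one of those bonds in each joins two carbons. Each reactant bears an amino group. The first reaction starts from an open chain, the second from a ring. The oxygen is a hydroxyl group in the first reactant and a double-bonded oxygen in the second. A new bond forms in the first reaction and none in the second. The first ends with ethanol and a partner with opposite formal charges, the second with two uncharged products, each holding two adjacent double bonds. Each drawing has a single molecule to the left of its arrow.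

From 1 atm to 1 M neither free-energy barrier moves: in each reaction one species becomes one saddle point. What is left of the last step once the standard state is set aside, about 0.0 in the first reaction and about +0.1 kcal/mol in the second, is the low modes' treatment after Grimme.

Read across the two drawings, in the first reaction a hydrogen is among the atoms whose bonds form or break, in the second reaction none is; both start from one molecule and end as more than one; the two are paired because their electronic barriers lie within 5.0 kcal/mol, their heavy atoms within three, they share no molecule and are not of one class.

The first reaction's barrier is the higher in both: by 4.7 kcal/mol in electronic energy and by 2.3 kcal/mol in free energy (low modes after Grimme, 1 M), a gap narrower by 2.4 kcal/mol. Step by step, the first reaction's barrier less the second's changes by -2.1 with zero-point energy, by 0.0 on the way to enthalpy, by -0.1 on the way to free energy and by -0.2 kcal/mol in the last step: together -2.4 kcal/mol, from +4.7 kcal/mol in electronic energy to +2.3 kcal/mol in free energy (low modes after Grimme, 1 M); a plus raises the first reaction's barrier against the second's. Of the four steps zero-point energy moves the gap most; that step leads in 81 of every 100 pairs of this kind (a hydrogen at the changing bonds in one reaction alone; both from one molecule to more than one) drawn as this one is, computed alike, in which one step leads at all. With zero-point energy the first reaction's barrier changes by -6.0 and the second reaction's by -3.9 kcal/mol: the lower step, by 2.1 kcal/mol, is the first reaction's.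

C6-H6 sits on the isopropyl group, on the carbon that joins N9 and carries two methyl groups. The first reaction has eighteen modes above 2,500 cm-1 in the reactant and seventeen at the saddle point; the second has eight and eight; in both the first count equals the number of bonds to hydrogen atoms; the first reaction has one such mode fewer at its saddle point and one bond to hydrogen that breaks, C6-H6; the second reaction has none fewer and none that breaks. Both drawings bear methyl and amino groups, and their bonds to hydrogen stand apart from everything else in them: of the two zero-point steps the modes above 2,500 cm-1 give -5.1 in the first reaction and +0.3 kcal/mol in the second, 5.4 kcal/mol apart, the lower in the first reaction; all other modes together give -0.9 in the first and -4.2 kcal/mol in the second. For the pair drawn here, one hydrogen changing carbons and one ring opening, the zero-point step is the lower where a hydrogen is among the atoms whose bonds form or break, as in 82 of 100 pairs of this kind; here every pair of the kind is counted, whichever step leads, and only the two zero-point steps are compared. Stretches of bonds to hydrogen make up the modes above 2,500 cm-1; the first reaction's saddle point has one such stretch fewer than the reactant, that of the bond to hydrogen that breaks, and that stretch's zero-point energy comes off the barrier; of the 5.4 kcal/mol that the modes above 2,500 cm-1 put between the two zero-point steps, all other modes together take back 3.3 kcal/mol.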